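`C[Si](C)(C)C[CH2:5][C:1](=O)[CH:6]=[N+:8]=[N-:3]>>C[Si](C)(C)C[CH2:5][CH:6]=[C:1]=O.[N:8]#[N:3]`

`O=[C:1]([CH:6]=[N+:8]=[N-:3])[CH2:5]C1OCCO1>>[N:3]#[N:8].O=[C:1]=[CH:6][CH2:5]C1OCCO1`

The pair shown is made of two reactions of a single class: from left to right as drawn, a Wolff rearrangement each time.

The single change between the two structures: C5 carries a (trimethylsilyl)methyl group in the (trimethylsilyl)methyl member and a 1,3-dioxolan-2-yl group in the 1,3-dioxolan-2-yl member. Everything else in the drawing is common to both, so the bond changes get told once. The left-hand side is one molecule, a diazo ketone: the carbonyl carbon C1 is bonded to C5 and to C6, and C6 carries the diazo unit, N8 and N3. The right-hand side is two molecules, a ketene and dinitrogen. C5-C6 forms. C5-C1 breaks. C6-N8 breaks. C1-C6 rises to a double bond, which gives the ketene its chain of C6, C1 and oxygen. N8-N3 is drawn double on the left-hand side and triple on the right-hand side. The changed group sits directly on C5, an atom whose bonds change, on both sides of each reaction. In the (trimethylsilyl)methyl member, a methylene carbon links C5 to silicon. In the 1,3-dioxolan-2-yl member, C5 is bonded to the carbon between the two oxygens of a five-membered ring.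

Two reaction energies within 1.0 kcal/mol of each other are too close to call; otherwise the more negative one is named as the lower; a reaction energy is, for both members, the difference between the separate, relaxed molecules of the two sides, left-hand side subtracted from right-hand side; neither the kind of energy nor the level changes: each number is an electronic reaction energy at B3LYP-D3(BJ)/def2-SVP; structures are not part of the comparison: reactants and products are the gas-phase ones in both media.

In the gas phase the reaction energy of the (trimethylsilyl)methyl member is -20.8 kcal/mol and that of the 1,3-dioxolan-2-yl member -23.7 kcal/mol; the 1,3-dioxolan-2-yl member's reaction energy is the lower of the two, by 2.9 kcal/mol.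

The (trimethylsilyl)methyl member has a reaction energy of -18.0 kcal/mol in a conductor-like polarizable continuum model of acetonitrile, the 1,3-dioxolan-2-yl member one of -20.9 kcal/mol: a difference of 2.9 kcal/mol, and the 1,3-dioxolan-2-yl member lies lower.

The difference, the 1,3-dioxolan-2-yl member's reaction energy less the (trimethylsilyl)methyl member's, is itself a reaction energy: that of a formal exchange, the 1,3-dioxolan-2-yl member's reaction run forwards and the (trimethylsilyl)methyl member's run backwards.

On going from the gas phase to the conductor-like model of acetonitrile the reaction energy of the (trimethylsilyl)methyl member shifts by +2.8 kcal/mol, the one of the 1,3-dioxolan-2-yl member by +2.8 kcal/mol; the difference is -2.9 kcal/mol both times: unchanged to the tenth.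

Within the class (135 counted pairs from 108 reactions), a reaction energy shifts by 2.5 kcal/mol in the median, a difference by 0.6 kcal/mol (sizes only); eight in ten differences change by 1.0 kcal/mol at most; 63 pairs can be ranked in the gas phase, and in the conductor-like model of acetonitrile the ranking is unchanged in 50, reversed in none and lost, as too close, in 13; this pair was itself counted.

For one more pair from the class, take the difference in the conductor-like model of acetonitrile to be its value in the gas phase: within 1.0 kcal/mol of that value eight times out of ten; in 50 of the 63 ranked pairs the lower member stays the same; single reaction energies are shifted at least twice as much, 2.5 kcal/mol against 0.6 kcal/mol in the median; agreement between the two settings is counted; the accuracy of the continuum model is a separate matter.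

The rule holds exactly here: the difference is the same to the tenth at both settings; in the gas phase as in the conductor-like model of acetonitrile, the lower reaction energy belongs to the 1,3-dioxolan-2-yl member.

How often such an estimate holds was counted on some computed cases of the class; for further cases it may hold less often.

The gas-phase reaction energies are better taken from ωB97M-V/def2-TZVP, which on the same geometries gives -33.4 kcal/mol for the (trimethylsilyl)methyl member and -35.3 kcal/mol for the 1,3-dioxolan-2-yl member.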